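The question: in which two orientations can the azide `COC[N:9]=[N+:4]=[N-:2]` add across the double bond of the alkene `C[C:8](C)=[CH:7]OC(F)(F)F`, and what does the calculation say about the transition states of the two?

Start with the groups on the reacting atoms. In the azide, N9 carries the methoxymethyl group, N4 is the central nitrogen with the formal positive charge, and N2 is the bare terminal nitrogen with the formal negative charge. In the alkene, C8 carries two methyl groups, while C7 carries one hydrogen and the trifluoromethoxy group. Each end of the azide can therefore meet either end of the alkene, and each pairing closes a ring of five atoms.

Two bonds form on each path, and the labels tell the paths apart. On the path named methyl-bearing carbon at terminal nitrogen, N9-C7 and N2-C8 form: `COC[N:9]=[N+:4]=[N-:2].C[C:8](C)=[CH:7]OC(F)(F)F>>COC[N:9]1[N:4]=[N:2][C:8](C)(C)[C@H:7]1OC(F)(F)F`. On the path named methyl-bearing carbon at substituted nitrogen, N9-C8 and N2-C7 form: `COC[N:9]=[N+:4]=[N-:2].C[C:8](C)=[CH:7]OC(F)(F)F>>COC[N:9]1[N:4]=[N:2][C@H:7](OC(F)(F)F)[C:8]1(C)C`. In either product, C7-C8 drops to a single bond and N9-N4 drops to a single bond.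

The forecaster reasoned that the alkene would be the electron-rich partner and that the azide would be the electron-poor one. It reasoned that the oxygen lone pair would push density onto C8 and make it the nucleophilic end. The forecaster thought that the trifluoromethoxy group would mute this polarization. The forecaster judged that N2 would be the electrophilic end of the azide and that N9 would be the nucleophilic one. The forecaster argued that the best match would pair C8 with N2 and C7 with N9. It reasoned that the oxygen would help carry positive character on C7. The forecaster thought that bonding C8 to N9 would force two substituted centres together in the forming ring. The forecaster expected that the methyl-bearing carbon at terminal nitrogen path would have the lower barrier.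

The setting, unless another is named: electronic energy, ωB97M-V/def2-TZVP//B3LYP-D3(BJ)/def2-SVP, the gas phase, with a barrier measured from the separated molecules. The blind forecast that the methyl-bearing carbon at terminal nitrogen path would have the lower barrier does not hold: the barrier in electronic energy above the separated molecules at ωB97M-V/def2-TZVP//B3LYP-D3(BJ)/def2-SVP in the gas phase on the methyl-bearing carbon at terminal nitrogen path, 21.7 kcal/mol, and that on the methyl-bearing carbon at substituted nitrogen path, 22.5 kcal/mol, are about the same.

The barrier in electronic energy above the separated molecules at ωB97M-V/def2-TZVP//B3LYP-D3(BJ)/def2-SVP in the gas phase of the methyl-bearing carbon at substituted nitrogen path and that of the methyl-bearing carbon at terminal nitrogen path lie 0.8 kcal/mol apart, which counts as about the same. The methyl-bearing carbon at terminal nitrogen path and the methyl-bearing carbon at substituted nitrogen path lie too close to name a winner.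

How far have the new bonds come at the two saddle points? The bond orders are of Wiberg's kind, in the IAO basis, at B3LYP-D3(BJ)/def2-SVP. The optimised structure of the pairing of N9 with C7 has lengths of 2.17 Å for N9-C7 and 2.08 Å for N2-C8 at the transition state of the methyl-bearing carbon at terminal nitrogen path. In bond order, N9-C7 has covered 30% of the way to its product bond order, and N2-C8 has covered 39% of the way to its product bond order.

The pairing of N9 with C8 has lengths of 2.20 Å for N9-C8 and 2.13 Å for N2-C7 at the transition state of the methyl-bearing carbon at substituted nitrogen path. Here, N9-C8 has covered 31% of the way to its product bond order, and N2-C7 has covered 35% of the way to its product bond order. As for the position on the path, the transition state is early in both paths.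

Now the two products: the reaction energy in electronic energy between the separate, relaxed molecules of the two sides at ωB97M-V/def2-TZVP//B3LYP-D3(BJ)/def2-SVP in the gas phase on the methyl-bearing carbon at terminal nitrogen path, -36.5 kcal/mol, is lower than that on the methyl-bearing carbon at substituted nitrogen path, -32.5 kcal/mol.

Finally, the energies from the geometry calculations give a second pair of barriers: the barrier in electronic energy above the separated molecules at B3LYP-D3(BJ)/def2-SVP in the gas phase on the methyl-bearing carbon at terminal nitrogen path, 14.3 kcal/mol, is lower than that on the methyl-bearing carbon at substituted nitrogen path, 16.2 kcal/mol.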